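`CO[B:9](OC)[C@H:4]1[CH:2]=[CH:7][CH:6]=[C:1]1c1ccncc1>>CO[B:9](OC)[C:1]1(c2ccncc2)[CH:4]=[CH:2][CH:7]=[CH:6]1`

`CO[B:9](OC)[C@@H:4]1[CH:2]=[CH:7][CH:6]=[C:1]1F>>CO[B:9](OC)[C:1]1(F)[CH:4]=[CH:2][CH:7]=[CH:6]1`

The two reactions shown share their class: either one, taken from left to right as drawn, is a [1,5]-sigmatropic shift of a boryl group around a cyclopentadiene ring.

The single change between the two structures is the group on C1: a 4-pyridyl ring in the 4-pyridyl member, a fluorine atom in the fluoro member. On the left-hand side of each reaction stands a five-membered carbon ring, running C1, C4, C2, C7, C6 and back to C1, in which C4 carries a hydrogen and, through B9, the dimethoxyboryl group. On the right-hand side stands the isomer with B9 on C1, so that C1 carries the boryl group and the varied group on one ring carbon. For both members, the B9-C1 bond is new on the right-hand side, and the B9-C4 bond is gone. In the ring, C4-C2 rises to a double bond, as does C6-C7. C1-C6 drops to a single bond, and so does C7-C2. The varied group stands on C1 on both sides of each reaction, which places it directly on an atom whose bonds change: the ring atom of the new bond to boron, and the immediate ring neighbour of C4, the ring atom of the lost one.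

The reaction energies compared are electronic ones, from the single level B3LYP-D3(BJ)/def2-SVP; lower means more negative or less positive, and a lower member is named only where the two differ by more than 1.0 kcal/mol; both reaction energies are defined alike: the difference between the reactant and the product, each at its lowest located minimum, with the left-hand side subtracted; the four numbers rest on the structures optimised in the gas phase.

In the gas phase the reaction energy of the 4-pyridyl member is 11.2 kcal/mol and that of the fluoro member 10.1 kcal/mol; the two differ by 1.1 kcal/mol, with the fluoro member the lower.

In a conductor-like polarizable continuum model of acetonitrile the 4-pyridyl member shows a reaction energy of 10.6 kcal/mol, the fluoro member one of 8.8 kcal/mol: a difference of 1.8 kcal/mol, and the fluoro member lies lower.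

The difference, the fluoro member's reaction energy less the 4-pyridyl member's, is what a formal exchange would cost or give: the fluoro member's reaction forwards together with the 4-pyridyl member's backwards.

From the gas phase to the conductor-like model of acetonitrile, -0.6 kcal/mol is the shift of the 4-pyridyl member's reaction energy and -1.3 kcal/mol that of the fluoro member's; with its sign, the difference is -1.1 kcal/mol before and -1.8 kcal/mol after the change, 0.7 kcal/mol apart.

In this class, where 65 pairs of 50 reactions are counted, the median shift of a reaction energy is 0.2 kcal/mol in size, the median change of a difference 0.3 kcal/mol; eight in ten differences change by 0.9 kcal/mol or less; a lower member can be named in the gas phase in 47 pairs: in the conductor-like model of acetonitrile the same member is lower in 46, the other in none, and the call is too close in 1; that count includes this pair.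

If the pair is a new one of this class, the difference in the gas phase serves as the estimate in the conductor-like model of acetonitrile, to within 0.9 kcal/mol eight times out of ten; the ranking is kept in 46 of 47 ranked pairs; single reaction energies are shifted no more than differences in this class: 0.2 kcal/mol against 0.3 kcal/mol in the median; the accuracy of the continuum model is not what these counts test.

Held against that rule, this pair's difference changes by 0.7 kcal/mol, within the rule's 0.9 kcal/mol; the ranking is the same both times: the fluoro member lies lower in the gas phase and in the conductor-like model of acetonitrile.

How often such an estimate holds was counted on some computed cases of the class; for further cases it may hold less often.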